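Bonds to make and break, reading off `c1cc([CH:8]=[CH2:5])cs1.N#Cc1cccc([C:1](=[O:9])[O:7][OH:10])c1>>c1cc([C@H:8]2[CH2:5][O:10]2)cs1.N#Cc1cccc([C:1]([OH:9])=[O:7])c1`: C5-O10, C8-O10 and H10-O9 form, O10-H10 and O10-O7 break. O10 is the outer oxygen of the peracid group, bonded to O7 and carrying H10; O7 is bonded to C1, and O9 is the carbonyl oxygen on C1. On the alkene side, C5 is the methylene end and C8 carries the thiophene ring. So O10 ends up bonded to both alkene carbons, and C5-C8 drops to a single bond. The new ring in `c1cc([C@H:8]2[CH2:5][O:10]2)cs1` has three members. On the acid side, H10 ends up on O9, C1-O9 drops to a single bond and O7-C1 rises to a double bond. The acid that leaves is `N#Cc1cccc(C(=O)O)c1`. The cyano group and the benzene ring stay as drawn.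

As drawn, from left to right, this step is an epoxidation of an alkene by a peracid (the Prilezhaev reaction).

The saddle point and the minima on both sides were optimised at B3LYP-D3(BJ)/def2-SVP, and every other level in these notes is a single point on those geometries. What I want to pin down for later: how high is the barrier at each level, how far does the number differ from one level to the next, and what does the reaction energy come to at each?

For all that follows, barriers are counted from the separated molecules; unless something else is named they are given in electronic energy, in the gas phase, at B3LYP-D3(BJ)/def2-SVP. Shifts come before barriers, and I take the levels by name, one functional after another, one basis set after another. Start with the two levels that carry the functional name of the geometry's own level. On the first of them, in electronic energy in the gas phase, the change from B3LYP-D3(BJ)/def2-SVP to B3LYP/def2-SVP//B3LYP-D3(BJ)/def2-SVP raises the barrier, counted from the separated molecules, by 4.2 kcal/mol. On the second, with its other basis set, in electronic energy in the gas phase, the change from B3LYP-D3(BJ)/def2-SVP to B3LYP-D3(BJ)/6-31G(d)//B3LYP-D3(BJ)/def2-SVP lowers the barrier, counted from the separated molecules, by 2.2 kcal/mol. Now a new functional name on the basis set of the geometry's own level: in electronic energy in the gas phase, the change from B3LYP-D3(BJ)/def2-SVP to PBE0-D3(BJ)/def2-SVP//B3LYP-D3(BJ)/def2-SVP raises the barrier, counted from the separated molecules, by 3.9 kcal/mol. The third functional name comes with two basis sets. With the first of them, in electronic energy in the gas phase, the change from B3LYP-D3(BJ)/def2-SVP to ωB97X-D/6-311+G(d,p)//B3LYP-D3(BJ)/def2-SVP raises the barrier, counted from the separated molecules, by 8.4 kcal/mol. With the second, in electronic energy in the gas phase, the change from B3LYP-D3(BJ)/def2-SVP to ωB97X-D/def2-SVP//B3LYP-D3(BJ)/def2-SVP raises the barrier, counted from the separated molecules, by 10.4 kcal/mol.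

Now to the barriers themselves, in the same order of levels. In the calculation, the barrier in electronic energy above the separated molecules in the gas phase, always with the saddle point and the minima on both sides as optimised at B3LYP-D3(BJ)/def2-SVP, comes to 9.1 kcal/mol at B3LYP-D3(BJ)/def2-SVP, 13.3 kcal/mol at B3LYP/def2-SVP, 6.9 kcal/mol at B3LYP-D3(BJ)/6-31G(d), 13.0 kcal/mol at PBE0-D3(BJ)/def2-SVP, 17.5 kcal/mol at ωB97X-D/6-311+G(d,p) and 19.5 kcal/mol at ωB97X-D/def2-SVP.

The reaction energies go in the same order, with the geometry's own level at the head. The step comes with a -46.6 kcal/mol reaction energy in electronic energy between the separate, relaxed molecules of the two sides at B3LYP-D3(BJ)/def2-SVP in the gas phase. Next stand a -46.8 kcal/mol reaction energy in electronic energy between the separate, relaxed molecules of the two sides at B3LYP/def2-SVP//B3LYP-D3(BJ)/def2-SVP in the gas phase and a -45.1 kcal/mol reaction energy in electronic energy between the separate, relaxed molecules of the two sides at B3LYP-D3(BJ)/6-31G(d)//B3LYP-D3(BJ)/def2-SVP in the gas phase. The new functional name brings a -52.1 kcal/mol reaction energy in electronic energy between the separate, relaxed molecules of the two sides at PBE0-D3(BJ)/def2-SVP//B3LYP-D3(BJ)/def2-SVP in the gas phase. The last two are a -51.3 kcal/mol reaction energy in electronic energy between the separate, relaxed molecules of the two sides at ωB97X-D/6-311+G(d,p)//B3LYP-D3(BJ)/def2-SVP in the gas phase and a -53.0 kcal/mol reaction energy in electronic energy between the separate, relaxed molecules of the two sides at ωB97X-D/def2-SVP//B3LYP-D3(BJ)/def2-SVP in the gas phase.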